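`O=[N+]([O-])[C@H:3]1[CH:2]=[N:9][CH2:5]1`

Which bonds have to be made and broken among C3, C2, N9 and C5 in `O=[N+]([O-])[C@H:3]1[CH:2]=[N:9][CH2:5]1>>O=[N+]([O-])/[CH:3]=[CH:2]/[N:9]=[CH2:5]`? One bond breaks, C3-C5, and no pair of atoms that stands apart on the left comes to be bonded on the right. Three other bonds change their order.

The step drawn here, read from left to right, is a four-electron ring opening of a 1-azetine.

What is the reactant? It is a four-membered ring of four atoms: C3 is bonded to C2 and to C5, and N9 stands between C2 and C5. C2 and N9 share the one double bond of the ring. C2 carries one hydrogen and N9 carries none. C5 is a methylene carbon, bonded to N9 and C3.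

What sits at the reacting atoms beyond the ring? C3 carries a nitro group and one hydrogen, and it is the one stereocentre of the reactant, drawn with a single configuration. The nitrogen of the nitro group is bonded directly to C3 and bears a formal positive charge, with a formal negative charge on one of its oxygens.

How do the bonds of the ring change? C3-C5 breaks, which opens the ring between the carbon bearing the nitro group and the methylene carbon. C3-C2 rises to a double bond. C2-N9 drops to a single bond. N9-C5 rises to a double bond.

What is new in the product? The ring is gone and the stereocentre with it. The open chain `[CH2:5]=[N:9]/[CH:2]=[CH:3]/[N+](=O)[O-]` has C5 as its methylene end and the nitro group at its other end, on C3, which keeps one hydrogen. Across the new double bond C3-C2, the nitro group and N9 are drawn trans.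

Counted from the reactant at its lowest located minimum: electronic energies, gas phase, geometries from B3LYP-D3(BJ)/def2-SVP throughout.

Between B3LYP/def2-SVP and B3LYP-D3(BJ)/def2-SVP this step's barrier moves by +0.2 kcal/mol: from 28.6 kcal/mol to 28.8 kcal/mol.

The class's own record, 328 steps computed alike: a median move of -0.3 kcal/mol, eight of ten from -1.3 kcal/mol to +0.3 kcal/mol: this step lies inside that span.

The class's median move, -0.3 kcal/mol, is small: what counts on a next step of this class computed alike is the allowance: the barrier at B3LYP/def2-SVP with the median added came within 1.0 kcal/mol of the barrier at B3LYP-D3(BJ)/def2-SVP in eight of ten or more of these steps.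

Held against this step: the sum, 28.3 kcal/mol, lies 0.5 kcal/mol from the barrier at B3LYP-D3(BJ)/def2-SVP, 28.8 kcal/mol: inside the allowance.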